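I start from the drawing: `c1ccc(O/[CH:8]=[CH:9]/[CH2:5][N:1]=[N+:2]=[N-:4])cc1>>c1ccc(O[C@@H:8]([N:4]=[N+:2]=[N-:1])[CH:9]=[CH2:5])cc1`. N4-C8 has to form and N1-C5 has to break. C5-C9 rises to a double bond and C9-C8 drops to a single bond. The azide group leaves C5, where it is bound through N1, and arrives on C8, where it is bound through N4. C8 keeps its phenoxy group.

The step drawn here, read from left to right, is a [3,3]-sigmatropic shift of an allylic azide (Winstein rearrangement).

Two things are open. How high is the barrier of this step? And does that figure stay put when I change the kind of energy, the level or the medium?

I need one convention. Barriers are counted from the reactant at its lowest located minimum; unless something else is named they are given in electronic energy, in the gas phase, at ωB97M-V/def2-TZVP//B3LYP-D3(BJ)/def2-SVP. On that footing the saddle point carries a 24.9 kcal/mol barrier in electronic energy above the reactant at its lowest located minimum at ωB97M-V/def2-TZVP//B3LYP-D3(BJ)/def2-SVP in the gas phase.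

Now I take the kinds of energy one at a time. I write down a 23.6 kcal/mol barrier in electronic energy with zero-point energy above the reactant at its lowest located minimum at ωB97M-V/def2-TZVP//B3LYP-D3(BJ)/def2-SVP in the gas phase. Going from electronic energy to electronic energy with zero-point energy at B3LYP-D3(BJ)/def2-SVP in the gas phase lowers the barrier, counted from the reactant at its lowest located minimum, by 1.3 kcal/mol.

Next is the enthalpy. The step has a 23.3 kcal/mol barrier in enthalpy above the reactant at its lowest located minimum at ωB97M-V/def2-TZVP//B3LYP-D3(BJ)/def2-SVP in the gas phase. Going from electronic energy to enthalpy at B3LYP-D3(BJ)/def2-SVP in the gas phase lowers the barrier, counted from the reactant at its lowest located minimum, by 1.6 kcal/mol.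

Then the free energy. Taken for activation, this quantity is the difference between the transition state and the reactant at a given temperature and standard state, and it is what enters the rate constant. The harmonic treatment comes in here. I note a 25.1 kcal/mol barrier in free energy (harmonic, 1 atm) above the reactant at its lowest located minimum at ωB97M-V/def2-TZVP//B3LYP-D3(BJ)/def2-SVP in the gas phase. Going from electronic energy to free energy (harmonic, 1 atm) at B3LYP-D3(BJ)/def2-SVP in the gas phase moves the barrier, counted from the reactant at its lowest located minimum, by 0.2 kcal/mol, which counts as about the same.

Now the low modes. They give a 24.4 kcal/mol barrier in free energy (low modes after Grimme, 1 atm) above the reactant at its lowest located minimum at ωB97M-V/def2-TZVP//B3LYP-D3(BJ)/def2-SVP in the gas phase. Going from electronic energy to free energy (low modes after Grimme, 1 atm) at B3LYP-D3(BJ)/def2-SVP in the gas phase moves the barrier, counted from the reactant at its lowest located minimum, by 0.5 kcal/mol, which counts as about the same.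

I change the standard state next. The harmonic treatment gives a 25.1 kcal/mol barrier in free energy (harmonic, 1 M) above the reactant at its lowest located minimum at ωB97M-V/def2-TZVP//B3LYP-D3(BJ)/def2-SVP in the gas phase. The treatment of the low modes gives a 24.4 kcal/mol barrier in free energy (low modes after Grimme, 1 M) above the reactant at its lowest located minimum at ωB97M-V/def2-TZVP//B3LYP-D3(BJ)/def2-SVP in the gas phase.

That settles the kinds of energy. I keep the geometries and swap the functional and basis. Keeping the structures of the saddle point and of the minima on both sides as B3LYP-D3(BJ)/def2-SVP gave them, the barrier in electronic energy above the reactant at its lowest located minimum in the gas phase is 21.6 kcal/mol at B3LYP-D3(BJ)/def2-SVP, 19.2 kcal/mol at B3LYP-D3(BJ)/6-31G(d), 23.2 kcal/mol at PBE0-D3(BJ)/def2-TZVP, 25.8 kcal/mol at ωB97X-D/6-311+G(d,p) and 24.9 kcal/mol at ωB97M-V/def2-TZVP.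

I measure each one against the level of the geometry. In electronic energy in the gas phase, the change from B3LYP-D3(BJ)/def2-SVP to B3LYP-D3(BJ)/6-31G(d)//B3LYP-D3(BJ)/def2-SVP lowers the barrier, counted from the reactant at its lowest located minimum, by 2.4 kcal/mol. In electronic energy in the gas phase, the change from B3LYP-D3(BJ)/def2-SVP to PBE0-D3(BJ)/def2-TZVP//B3LYP-D3(BJ)/def2-SVP raises the barrier, counted from the reactant at its lowest located minimum, by 1.6 kcal/mol. In electronic energy in the gas phase, the change from B3LYP-D3(BJ)/def2-SVP to ωB97X-D/6-311+G(d,p)//B3LYP-D3(BJ)/def2-SVP raises the barrier, counted from the reactant at its lowest located minimum, by 4.2 kcal/mol.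

Solvent comes last. Going from the gas phase to a conductor-like polarizable continuum model of toluene at B3LYP-D3(BJ)/def2-SVP, in electronic energy, lowers the barrier, counted from the reactant at its lowest located minimum, by 1.1 kcal/mol. Going from the gas phase to a conductor-like polarizable continuum model of acetonitrile at B3LYP-D3(BJ)/def2-SVP, in electronic energy, lowers the barrier, counted from the reactant at its lowest located minimum, by 2.1 kcal/mol. Going from the gas phase to the SMD (solvation model based on density) continuum model of acetonitrile at B3LYP-D3(BJ)/def2-SVP, in electronic energy, lowers the barrier, counted from the reactant at its lowest located minimum, by 2.3 kcal/mol.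

Where does the step lead? The path ends with a 2.1 kcal/mol reaction energy in electronic energy between the minima at the two ends of the path at B3LYP-D3(BJ)/def2-SVP in the gas phase. I also find a 0.8 kcal/mol reaction energy in electronic energy between the minima at the two ends of the path at ωB97M-V/def2-TZVP//B3LYP-D3(BJ)/def2-SVP in the gas phase.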